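In `C[N:5]=[C:8]=Nc1ccccc1Cl.C[C:3](=[O:1])[OH:9]>>C[NH:5]/[C:8](=N/c1ccccc1Cl)[O:1][C:3](C)=[O:9]`, the bonds to be made are N5-H9 and C8-O1, and the bond to be broken is O9-H9. The step drawn here, read from left to right, is an addition of a carboxylic acid to a carbodiimide over a ring of six, giving the O-acylisourea. The carbodiimide `C[N:5]=[C:8]=Nc1ccccc1Cl` has C8 between two nitrogens, with a double bond to each. One of these nitrogens, N5, carries a methyl group and no hydrogen. The other nitrogen carries a phenyl ring with a chlorine on the ring carbon adjacent to the point of attachment. The carboxylic acid `C[C:3](=[O:1])[OH:9]` is acetic acid: C3 carries a methyl group, a double bond to O1 and a single bond to O9, and O9 carries H9. H9 passes from O9 to N5. The oxygen that bonds to C8 is O1, the carbonyl oxygen of the acid, and the oxygen that gives up its hydrogen is O9, the hydroxyl oxygen. The product side holds one molecule, the O-acylisourea `C[NH:5]/[C:8](=N/c1ccccc1Cl)[O:1][C:3](C)=[O:9]`. In it, N5 carries the methyl group, the former H9 and a single bond to C8. C8 is bonded to N5 and O1 and has a double bond to the nitrogen that bears the chlorinated phenyl ring. C8 has two neighbours in the carbodiimide and three in the product. O1 has one neighbour in the acid and two in the product, where it bridges C8 and C3. O9 has two neighbours in the acid and one in the product. N5-C8 drops to a single bond. O1-C3 drops to a single bond, and C3-O9 rises to a double bond. All energies are electronic energies in the gas phase; only the level of the energy changes: the geometries are those of B3LYP-D3(BJ)/def2-SVP; reaction energies are differences between the separate, relaxed molecules of the two sides. This step's reaction energy is -19.6 kcal/mol at M06-2X/def2-TZVP and -21.2 kcal/mol at ωB97M-V/def2-TZVP: the reaction energy shifts by -1.6 kcal/mol. Over 49 counted steps of this class, shifts run from -1.3 kcal/mol to -0.8 kcal/mol in eight cases of ten, with a median of -1.0 kcal/mol; this step is among those counted and lies under that span. With a further step of this class in hand, the class's rule gives its reaction energy at ωB97M-V/def2-TZVP as the one at M06-2X/def2-TZVP less 1.0 kcal/mol; the margin is 0.3 kcal/mol (how far the span above reaches from its median); that margin is on the change of level alone. This step by the rule: -19.6 kcal/mol less 1.0 kcal/mol comes to -20.6 kcal/mol, against -21.2 kcal/mol at ωB97M-V/def2-TZVP, 0.6 kcal/mol away, outside the margin.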